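`[CH:9]#[N+:4][CH2-:7].NC(=O)[CH:8]=[CH2:6]>>NC(=O)[C@H:8]1[CH2:7][N:4]=[CH:9][CH2:6]1`

`C[C:9]#[N+:4][CH2-:7].NC(=O)[CH:8]=[CH2:6]>>C[C:9]1=[N:4][CH2:7][C@@H:8](C(N)=O)[CH2:6]1`

Taken from left to right as drawn, the one reaction is a 1,3-dipolar cycloaddition of a nitrile ylide to an alkene and so is the other.

Both the hydrogen member and the methyl member start from the same alkene, with the amide group on C8 and a methylene end at C6. Opposite it on the left-hand side stands a nitrile ylide, with C9 at one end, N4 in the middle and the methylene carbon C7 at the other end. The right-hand side of each reaction is one molecule, a five-membered ring with one nitrogen in it. Two new bonds stand there that the left-hand side lacks: C9-C6 forms and C7-C8 forms. No bond is gone outright as drawn: C6-C8 drops to a single bond, and the triple bond of the ylide is a double bond in the ring. The one group changed stands on C9: a hydrogen in the hydrogen member, a methyl group in the methyl member. On both sides it sits directly on an atom whose bonds change: at the end of the triple bond on the left, and on the ring carbon doubly bonded to nitrogen on the right.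

Structures are not part of the comparison: reactants and products are those of B3LYP-D3(BJ)/def2-SVP, and so are the harmonic frequencies; neither the level nor the medium changes: each number is a reaction energy at B3LYP-D3(BJ)/def2-SVP in the gas phase; a difference of 1.0 kcal/mol or less is too close to call; above that, the lower reaction energy is the more negative or less positive one; one definition serves both members: right-hand side less left-hand side, taken between the separate, relaxed molecules of the two sides; the conditions behind a free energy are an ideal gas at 1 atm for each molecule, and 298.15 K; a product that is one molecule has less free motion than the two reactants had, and only the free energy counts that loss of entropy.

The hydrogen member's reaction energy in electronic energy amounts to -70.6 kcal/mol, the methyl member's to -72.2 kcal/mol, so that the methyl member lies 1.6 kcal/mol lower.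

Taken in free energy, the reaction energy is -52.2 kcal/mol in the hydrogen member's case and -53.6 kcal/mol in the methyl member's; the methyl member's reaction energy is the lower of the two, by 1.4 kcal/mol.

The difference, the methyl member's reaction energy less the hydrogen member's, is what a formal exchange would cost or give: the methyl member's reaction forwards together with the hydrogen member's backwards.

The hydrogen member's reaction energy shifts by +18.4 kcal/mol between electronic energy and free energy; the methyl member's shifts by +18.6 kcal/mol; the difference reads -1.6 kcal/mol in electronic energy and -1.4 kcal/mol in free energy and so changes by 0.2 kcal/mol.

The count for this class covers 149 pairs built from 176 reactions: a pair's difference changes by a median of 0.6 kcal/mol, against 19.3 kcal/mol for a reaction energy alone, both as sizes; in eight pairs out of ten the change is 1.0 kcal/mol or less; a lower member is named in electronic energy in 115 pairs; in free energy that member stays lower in 103, gives way in none, and the call is too close in 12; this pair is part of that count.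

Looking ahead to the next pair of this class, take the difference as it stands in electronic energy and use that value in free energy: eight pairs out of ten stay within 1.0 kcal/mol; of the 115 ranked pairs the ranking survives in 103; one reaction energy alone shifts by 19.3 kcal/mol in the median, at least double the 0.6 kcal/mol of a difference; the accuracy of the harmonic treatment is not what these counts test.

This pair's own difference changes by 0.2 kcal/mol between the two settings, within the rule's 1.0 kcal/mol; the ranking is the same both times: the methyl member lies lower in electronic energy and in free energy.

How often such an estimate holds was counted on some computed cases of the class; for further cases it may hold less often.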